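On the left of `CO/[CH:7]=[CH:9]/[CH:5]=[CH2:3].O=C1C=CC(=O)[CH:6]=[C:8]1F>>CO[C@@H:7]1[CH:9]=[CH:5][CH2:3][C@@H:6]2C(=O)C=CC(=O)[C@:8]12F`, a methoxy group sits on C7, one end of the diene, and the other end, C3, is a methylene end. In the dienophile, fluorine sits on C8, C6 carries one hydrogen, and each of these two carbons is bonded to a ring carbonyl carbon. Two bonds form, C3-C6 and C7-C8, and they close a new six-membered ring. C5-C9 rises to a double bond, while C3-C5, C9-C7 and C6-C8 each drop to a single bond. The transition state is endo, and its reacting atoms form a ring of six atoms. As drawn, from left to right, this step is a Diels-Alder reaction.

The forecaster reasoned that the methoxy group would raise the highest occupied orbital of the diene. The two carbonyl groups should lower the empty orbital of the dienophile, and that match should ease the climb. The new quaternary carbon at C8 should raise the barrier somewhat relative to an unsubstituted quinone. The forecaster reasoned that trading two pi bonds for two sigma bonds would release energy, and that the lost quinone conjugation would give some of it back.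

For the numbers, unless something else is named, barriers are counted from the separated molecules and given in electronic energy, in the gas phase, at ωB97M-V/def2-TZVP//B3LYP-D3(BJ)/def2-SVP. The calculation gives a barrier of 11.0 kcal/mol above the separated molecules, in electronic energy at ωB97M-V/def2-TZVP//B3LYP-D3(BJ)/def2-SVP in the gas phase. The blind forecast of 14.0 kcal/mol for the barrier in electronic energy above the separated molecules at ωB97M-V/def2-TZVP//B3LYP-D3(BJ)/def2-SVP in the gas phase came out 3.0 kcal/mol too high.

Zero-point energy is the next kind to place, and the saddle point stands at a barrier of 12.4 kcal/mol above the separated molecules, in electronic energy with zero-point energy at ωB97M-V/def2-TZVP//B3LYP-D3(BJ)/def2-SVP in the gas phase. Going from electronic energy to electronic energy with zero-point energy at B3LYP-D3(BJ)/def2-SVP in the gas phase raises the barrier, counted from the separated molecules, by 1.4 kcal/mol. Enthalpy comes next, with a barrier of 11.8 kcal/mol above the separated molecules, in enthalpy at ωB97M-V/def2-TZVP//B3LYP-D3(BJ)/def2-SVP in the gas phase. Going from electronic energy to enthalpy at B3LYP-D3(BJ)/def2-SVP in the gas phase moves the barrier, counted from the separated molecules, by 0.8 kcal/mol: the two values count as about the same. Free energy then enters with a barrier of 26.2 kcal/mol above the separated molecules, in free energy (harmonic, 1 atm) at ωB97M-V/def2-TZVP//B3LYP-D3(BJ)/def2-SVP in the gas phase. Going from electronic energy to free energy (harmonic, 1 atm) at B3LYP-D3(BJ)/def2-SVP in the gas phase raises the barrier, counted from the separated molecules, by 15.2 kcal/mol.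

The treatment of low modes after Grimme gives each vibration an entropy between that of a harmonic oscillator and that of a free rotor, closer to the rotor the softer the vibration, while zero-point energy and enthalpy stay harmonic. That treatment yields a barrier of 26.7 kcal/mol above the separated molecules, in free energy (low modes after Grimme, 1 atm) at ωB97M-V/def2-TZVP//B3LYP-D3(BJ)/def2-SVP in the gas phase. The standard state is the last choice on the list of kinds. The harmonic treatment with the other standard state yields a barrier of 24.4 kcal/mol above the separated molecules, in free energy (harmonic, 1 M) at ωB97M-V/def2-TZVP//B3LYP-D3(BJ)/def2-SVP in the gas phase. The treatment of low modes with that standard state yields a barrier of 24.8 kcal/mol above the separated molecules, in free energy (low modes after Grimme, 1 M) at ωB97M-V/def2-TZVP//B3LYP-D3(BJ)/def2-SVP in the gas phase.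

The step leads on to the product. The path ends with a reaction energy that comes to -28.5 kcal/mol between the minima at the two ends of the path, in electronic energy at B3LYP-D3(BJ)/def2-SVP in the gas phase. The same two ends show a reaction energy that comes to -36.3 kcal/mol between the minima at the two ends of the path, in electronic energy at ωB97M-V/def2-TZVP//B3LYP-D3(BJ)/def2-SVP in the gas phase. The calculation also finds a reaction energy that comes to -40.5 kcal/mol between the separate, relaxed molecules of the two sides, in electronic energy at ωB97M-V/def2-TZVP//B3LYP-D3(BJ)/def2-SVP in the gas phase. The blind forecast of -24.0 kcal/mol for the reaction energy in electronic energy between the separate, relaxed molecules of the two sides at ωB97M-V/def2-TZVP//B3LYP-D3(BJ)/def2-SVP in the gas phase came out 16.5 kcal/mol too high.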